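Which groups sit on the reacting atoms? The reactant `O[C@@:2]12C[C@H:7]([CH3:5])[C@@H:9]1C2` is bicyclic. C2 carries the hydroxyl group and is bonded to C9. C7 carries the methyl carbon C5 and the hydrogen H7, and it is bonded to C9 as well. The products are the ring `O[C+:2]1C[C-:7]=[CH:9]C1`, drawn with a positive charge on C2 and a negative charge on C7, and methane, `[CH4:5]`.

Which bonds have to change? C2-C9 breaks, and the product ring is monocyclic. C5-C7 breaks and C7-H7 breaks, which strips C7 of both substituents. C5-H7 forms, and the methyl group leaves with the hydrogen as methane.

What would one expect from the structures alone? The forecaster reasoned that C2-C9 would be the bond most willing to give way. It reasoned that the hydroxyl group on C2 could support the positive charge left there. The forecaster judged the transfer of H7 to the departing methyl carbon to be the costly part of the change. It therefore expected C2-C9 to change before C7-H7, with the hydrogen transfer coming near the top of the climb. The forecaster thought that a charge-separated product would lie high in energy, so the transition state should come late. The path was expected to run in two stages through a single saddle point, and the barrier was expected to be very large.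

What conventions apply to the numbers that come next? For the energies, the level is B3LYP-D3(BJ)/def2-SVP in the gas phase and the energies are given in electronic energy, unless something else is named; a barrier is counted from the minimum at the reactant end of the path. For the bonds, bond orders are Wiberg bond orders in the IAO basis.

Where do the atoms stand at the start of the stretch? The things to look at are the distance between C5 and H7, the two bonds at C7, and the ring bond at C2. In the calculation, at 1% of the stretch of the path in which the bonds change the electronic energy at B3LYP-D3(BJ)/def2-SVP in the gas phase is 47.6 kcal/mol above the minimum at the reactant end of the path, with C5-H7 at 2.21 Å (bond order 0.00), C2-C9 at 1.58 Å (0.85), C7-H7 at 1.09 Å (0.95), C5-C7 at 2.07 Å (0.90).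

Where does the saddle point lie? Along the computed path, the transition state lies at 29% of the stretch of the path in which the bonds change. Regarding its position, the blind forecast that the transition state would be late does not hold: judged by how far the bond changes have come, the transition state is early.

How high is the top? The path passes over a barrier of 92.2 kcal/mol in electronic energy above the minimum at the reactant end of the path at B3LYP-D3(BJ)/def2-SVP in the gas phase. A single-point energy on the same geometries yields a barrier of 95.2 kcal/mol in electronic energy above the minimum at the reactant end of the path at ωB97M-V/def2-TZVP//B3LYP-D3(BJ)/def2-SVP in the gas phase. As to the height, the blind forecast of 80.0 kcal/mol for the barrier in electronic energy above the minimum at the reactant end of the path at B3LYP-D3(BJ)/def2-SVP in the gas phase came out 12.2 kcal/mol too low.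

What does the molecule look like beyond the top? The methane fragment and the ring bond at C2 are worth setting side by side there. Past the saddle point, at 49% of the stretch of the path in which the bonds change the electronic energy at B3LYP-D3(BJ)/def2-SVP in the gas phase is 84.7 kcal/mol above the minimum at the reactant end of the path, with C5-H7 at 1.12 Å (bond order 0.79), C2-C9 at 1.67 Å (0.63), C7-H7 at 1.61 Å (0.17), C5-C7 at 2.50 Å (0.15).

In what sequence do the bonds change? For the new bond to hydrogen and the ring bond, along the path C5-H7 changes before C2-C9. For the bond to the methyl group, along the path C2-C9 lags behind C5-C7. The blind forecast that C2-C9 would change before C7-H7 along the path does not hold: along the path C2-C9 lags behind C7-H7.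

Does the path divide into parts? On the shape of the path, the forecast that the path would run in two stages does not hold: the path runs in one stage.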